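In `C[C@H:1]1[O:3][CH:2]=[C:6]1Br>>C/[CH:1]=[C:6](\Br)[CH:2]=[O:3]`, the one bond that has to be broken is O3-C1, and no bond has to be made between atoms that are not already bonded. As drawn, from left to right, this step is a four-electron ring opening of a 2H-oxete. The reactant `C[C@H:1]1[O:3][CH:2]=[C:6]1Br` is a four-membered ring of one oxygen and three carbons. Going round it, C1 is bonded to O3, O3 to C2, C2 to C6, and C6 back to C1. The double bond of the ring lies between C2 and C6, and O3 is the ring oxygen that links the saturated carbon C1 to the alkene carbon C2. C1 is the one stereocentre of the reactant: besides its ring bonds to O3 and C6, it bears a methyl group and a hydrogen. C2 bears one hydrogen. C6 bears the bromine and has no hydrogen, which places the two substituents on neighbouring ring carbons. O3-C1 breaks, and this opens the ring. O3-C2 rises to a double bond. C6-C1 rises to a double bond. C2-C6 drops to a single bond. The bromine stays on C6, and reactant and product are isomers. The product `C/[CH:1]=[C:6](\Br)[CH:2]=[O:3]` is an open-chain unsaturated aldehyde, with a new carbonyl group at C2 and a new alkene between C1 and C6. The stereocentre at C1 is gone. As drawn, the methyl group and the bromine are cis across the new double bond. Gas phase, electronic energies, barriers from the reactant at its lowest located minimum; the geometries come from B3LYP-D3(BJ)/def2-SVP. This step's barrier reads 22.9 kcal/mol at B3LYP-D3(BJ)/def2-SVP and 26.0 kcal/mol at ωB97M-V/def2-TZVP, a move by +3.1 kcal/mol. Eight of ten of the 206 steps of its class computed alike show a move between +2.5 kcal/mol and +4.7 kcal/mol, with a median of +3.3 kcal/mol: this step lies inside that span. What to allow for on a next step of this class computed alike: 1.4 kcal/mol around the barrier at B3LYP-D3(BJ)/def2-SVP with the class's median added, as in eight of ten or more of these steps. Held against this step: the sum, 26.2 kcal/mol, lies 0.2 kcal/mol from the barrier at ωB97M-V/def2-TZVP, 26.0 kcal/mol: inside the allowance.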